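Notes to self, this step: `CCC[C:9](=[O:8])/[CH:5]=[C:3](/C(F)(F)F)[O:7][SiH3:6]>>CCC/[C:9]([O:8][SiH3:6])=[CH:5]/[C:3](C(F)(F)F)=[O:7]`.

The forecaster thought that the silicon would stay on the molecule all the way. O8 would approach silicon as O7-Si6 lengthened. It pictured silicon as roughly five-coordinate at the transition state.

Reading the drawing: O7 is bonded to C3 and to silicon, and C3 also carries the trifluoromethyl group. O8 is the carbonyl oxygen on C9, which carries the propyl chain, and C5 links C3 to C9. O8-Si6 forms and O7-Si6 breaks. In the frame, C9-C5 rises to a double bond and C3-O7 rises to a double bond, while O8-C9 drops to a single bond and C5-C3 drops to a single bond.

As drawn, from left to right, this step is a 1,5-shift of a silyl group between the two oxygens of a silyl enol ether of a 1,3-dicarbonyl compound.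

The forecaster reasoned that this shift should be easy because both oxygens would stay bound to silicon throughout. It expected the frame simply to redistribute its double bonds. The barrier should come mainly from the cost of bringing the two oxygens close to silicon and from the loss of full bonding at both. The forecaster argued that a trifluoromethyl ketone on the product side should cost some stability. It reasoned that the same group on the enol carbon should cost the reactant stability too. It concluded that these effects would roughly cancel, and that the transition state would be central. Both silicon-oxygen distances should stretch beyond a normal single bond. The forecaster expected O7-Si6 to be slightly longer than O8-Si6 at the transition state.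

Now the calculation. The path runs in one stage, and the saddle point carries a single imaginary frequency of 245i cm-1.

Silicon is the place to look, beginning with the bond it leaves. The optimised reactant has O7-Si6 measuring 1.72 Å at the reactant end of the path. The saddle point shows O7-Si6 measuring 1.91 Å at the transition state. The forecast of 1.95 Å for O7-Si6 was 0.04 Å too long, which counts as a hit. The incoming oxygen comes next, with O8-Si6 measuring 1.92 Å. For that contact, the forecast of 1.93 Å for O8-Si6 was 0.01 Å too long, which counts as a hit. The product end has O8-Si6 measuring 1.72 Å at the product end of the path. O8-Si6 at the transition state, 1.92 Å, and O7-Si6, 1.91 Å, are about the same. In the motion across the saddle point, O8-Si6 makes up 52% of the stretching of the two forming and breaking bonds in the imaginary mode, and O7-Si6 makes up 48% of the stretching of the two forming and breaking bonds in the imaginary mode.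

Now the height of the climb: what follows is electronic energy at ωB97M-V/def2-TZVP on geometries from B3LYP-D3(BJ)/def2-SVP in the gas phase wherever nothing else is named, with each barrier counted from the minimum at the reactant end of the path. On the geometries optimised at B3LYP-D3(BJ)/def2-SVP, the saddle point's and those of the minima on both sides, the barrier in electronic energy above the minimum at the reactant end of the path in the gas phase comes to 6.1 kcal/mol at B3LYP-D3(BJ)/def2-SVP, 6.6 kcal/mol at B3LYP-D3(BJ)/def2-TZVP, 7.3 kcal/mol at M06-2X/def2-TZVP, 4.7 kcal/mol at PBE0-D3(BJ)/def2-SVP and 6.0 kcal/mol at ωB97M-V/def2-TZVP. The blind forecast of 17.0 kcal/mol for the barrier in electronic energy above the minimum at the reactant end of the path at ωB97M-V/def2-TZVP//B3LYP-D3(BJ)/def2-SVP in the gas phase was 11.0 kcal/mol too high.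

How far have the bonds come at the saddle point? For this question, the charges are IAO charges and the bond orders are of Wiberg's kind, in the IAO basis, at B3LYP-D3(BJ)/def2-SVP. The two silicon bonds show O8-Si6 with a bond order of 0.46 at the transition state and O7-Si6 with a bond order of 0.46. Within the carbon chain the calculation has C9-C5 with a bond order of 1.29 and C5-C3 with a bond order of 1.42. The two carbon-oxygen links show C3-O7 with a bond order of 1.39 and O8-C9 with a bond order of 1.43. For the charge on the departing oxygen, the reactant end has a charge of -0.52 e on O7 at the reactant end of the path, and the saddle point has a charge of -0.46 e on O7 at the transition state. O8-Si6 has made 59% of its change in bond order, and O7-Si6 has made 39% of its change in bond order. The two forming and breaking bonds have made 49% of their change in bond order on average. On the position of the saddle point, the blind forecast that the transition state would be central holds: the saddle point is central.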